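The bonds to be made in `Clc1ccc([CH:6]=[N+:1]=[N-:8])cc1.NC(=O)[CH:4]=[CH2:2]>>NC(=O)[C@H:4]1[C@H:6](c2ccc(Cl)cc2)[N:1]=[N:8][CH2:2]1` are C6-C4 and N8-C2. No bond has to be broken outright: C6-N1 and C4-C2 each drop to a single bond, and both nitrogens stay in the product.

Take the partners one at a time. `[N-:8]=[N+:1]=[CH:6]c1ccc(Cl)cc1` is an aryl diazomethane: C6 carries one hydrogen and the para-chlorophenyl ring, and it is joined to N1, which is joined to the end nitrogen N8. As drawn, N1 bears a formal plus and N8 a formal minus. `[CH2:2]=[CH:4]C(N)=O` is acrylamide: C4 carries the primary amide group and one hydrogen, and C2 is the methylene end of the alkene.

Which end meets which? The drawn product answers that. C6 bonds to C4, the carbon with the amide, and the end nitrogen N8 bonds to the methylene carbon C2. Walk round `NC(=O)[C@@H:4]1[CH2:2][N:8]=[N:1][C@H:6]1c1ccc(Cl)cc1`: C4, C6, N1, N8, C2 and back to C4, a ring of five atoms, so the reaction makes a pyrazoline. The aryl ring and the amide group end up on neighbouring ring carbons, and C4 and C6 are both stereocentres as drawn.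

Count the bonds at C6 on each side. In the diazo partner it has a hydrogen, an aryl carbon and a double bond to N1; in the product it has the same hydrogen and aryl carbon, a single bond to N1 and a new bond to C4. N8 has one neighbour in the diazo partner, N1, and two in the product, N1 and C2. No hydrogen changes place, and the chlorine and the amide nitrogen keep the bonds they started with.

The calculation treats all of this as one step through one transition state, in which the amide carbonyl group is s-cis to the reacting C4-C2 double bond, and there the reacting atoms form a ring of five atoms. How high is that step?

Energies are electronic, at B3LYP-D3(BJ)/def2-SVP; the barrier is counted from the complex of the two partners; each number in a solvent rests on single points at the gas-phase geometries and is set against the gas phase; 0.5 kcal/mol or less counts as about the same. The saddle point in question is the one where C6 meets C4 and N8 meets C2. For this step the calculation finds a barrier of 16.5 kcal/mol in the gas phase. The conductor-like model lowers the barrier by 0.5 kcal/mol in acetonitrile and lowers it by 0.2 kcal/mol in toluene: both count as about the same as in the gas phase. SMD lowers the barrier by 0.7 kcal/mol in acetonitrile and lowers it by 0.6 kcal/mol in toluene. Which of the two continuum models is used, the conductor-like one or SMD, moves the barrier by no more than 0.5 kcal/mol for either solvent. C6 keeps its hydrogen and its aryl ring through the step. Charges are IAO charges. The labelled atoms are C6, N1 and N8 of the diazo unit and C4 and C2 of the alkene; at them C6-C4 and N8-C2 form, C6-N1 and C4-C2 drop to single bonds, and N8-N1 is drawn double on both sides. The labelled atoms bear 0.25 e less charge, whatever its sign, at the transition state than at the reactant end of the path. In every 100 steps computed alike whose labelled atoms bear over 0.10 e less charge, signs aside, at the transition state, acetonitrile in the conductor-like model lowers the barrier in 31, raises it in 34 and leaves it about the same in 35: this step belongs to the 35 with about the same barrier; in SMD acetonitrile lowers this step's barrier.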